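Start with what you can read off the drawing. Here is one member, `C[N:9]1[C:4](=[O:6])[C:1](=O)[C:8](Cl)=[C:5]1c1c(F)c(F)c(F)c(F)c1F`, and here is the other, `C[N:9]1[C:4](=[O:6])[C:1](=O)[C:8](Cl)=[C:5]1c1cccnc1`. Each is a five-membered ring. N9 carries a methyl group, C4 and C1 are neighbouring carbonyl carbons, C8 bears chlorine, and C5 bears an aryl ring. What differs? Only the group on C5: pentafluorophenyl in one member, 3-pyridyl in the other.

Now read the step as drawn for the pentafluorophenyl member: `C[N:9]1[C:4](=[O:6])[C:1](=O)[C:8](Cl)=[C:5]1c1c(F)c(F)c(F)c(F)c1F>>C/[N:9]=[C:5](\c1c(F)c(F)c(F)c(F)c1F)[C:8](Cl)=[C:1]=O.[C-:4]#[O+:6]`. The 3-pyridyl member is drawn with the same bonds changing. What leaves? C4 departs with O6 as carbon monoxide, and both N9-C4 and C4-C1 break. N9-C5 rises to a double bond, C1-C8 rises to a double bond, C4-O6 rises to a triple bond, and C8-C5 drops to a single bond. Where does that put the varied group? It stands on C5, an atom that neither gains nor loses a neighbour as drawn, right next to N9, which loses one.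

What might you expect from the structures alone? The forecaster pictured the lone pair on N9 pushing into C5 as the bond to C4 loosened. The forecaster reasoned that positive character would build up on N9 and C5. A group on C5 that tolerated this should lower the barrier, and one that pulled electron density away should raise it. The forecaster judged the pentafluorophenyl group strongly withdrawing and twisted out of conjugation. The 3-pyridyl group was thought to be only mildly electron-poor and able to share its pi system with C5. The forecaster expected the 3-pyridyl member to have the lower barrier, and it guessed a figure for the gap.

What follows is electronic energy at ωB97M-V/def2-TZVP on geometries from B3LYP-D3(BJ)/def2-SVP in the gas phase, with each barrier counted from the reactant at its lowest located minimum, wherever nothing else is named. On the direction of the effect, the blind forecast that the 3-pyridyl member would have the lower barrier does not hold: the barrier in electronic energy above the reactant at its lowest located minimum at ωB97M-V/def2-TZVP//B3LYP-D3(BJ)/def2-SVP in the gas phase for the pentafluorophenyl member, 45.6 kcal/mol, is lower than that for the 3-pyridyl member, 47.3 kcal/mol. The blind forecast of 1.5 kcal/mol for the gap by which the 3-pyridyl member would lie below the other, both barriers taken in electronic energy above the reactant at its lowest located minimum at ωB97M-V/def2-TZVP//B3LYP-D3(BJ)/def2-SVP in the gas phase, came out 3.2 kcal/mol too large. Read from member to member, the barrier in electronic energy above the reactant at its lowest located minimum at ωB97M-V/def2-TZVP//B3LYP-D3(BJ)/def2-SVP in the gas phase of the 3-pyridyl member lies 1.7 kcal/mol above that of the pentafluorophenyl member.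

Now look inside the two transition states. The bond orders are of Wiberg's kind, in the IAO basis, at B3LYP-D3(BJ)/def2-SVP. What do the breaking bonds measure? Begin at N9-C4, the bond on the atom next to C5, then go on to C4-C1. The pentafluorophenyl member shows 2.17 Å for N9-C4 and 2.27 Å for C4-C1 at the transition state of the pentafluorophenyl member. The 3-pyridyl member shows 2.17 Å for N9-C4 and 2.30 Å for C4-C1 at the transition state of the 3-pyridyl member. Across the pair, the two members are about the same in the N9-C4 distance, the mean share of their change in bond order that the two breaking bonds have made and the synchronicity, all at the transition state. As for the position on the path, the transition state is late in both members.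

Where does each step end? The reaction energy in electronic energy between the separate, relaxed molecules of the two sides at ωB97M-V/def2-TZVP//B3LYP-D3(BJ)/def2-SVP in the gas phase for the pentafluorophenyl member, 33.5 kcal/mol, is lower than that for the 3-pyridyl member, 35.9 kcal/mol. Finally, the barrier in electronic energy above the reactant at its lowest located minimum at B3LYP-D3(BJ)/def2-SVP in the gas phase for the pentafluorophenyl member, 48.2 kcal/mol, is lower than that for the 3-pyridyl member, 50.3 kcal/mol.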